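`Fc1ccc([C@@H:7]2[CH2:3][CH:9]=[N:4]2)cc1>>Fc1ccc(/[CH:7]=[N:4]/[CH:9]=[CH2:3])cc1`

`C[Si](C)(C)C[C@@H:7]1[CH2:3][CH:9]=[N:4]1>>C[Si](C)(C)C/[CH:7]=[N:4]/[CH:9]=[CH2:3]`

The two reactions shown share their class: either one, taken from left to right as drawn, is a four-electron ring opening of a 1-azetine.

The single change between the two structures is the group on C7: a 4-fluorophenyl group in the 4-fluorophenyl member, a (trimethylsilyl)methyl group in the (trimethylsilyl)methyl member. On the left-hand side of each reaction stands a four-membered ring of three carbons and one nitrogen. Going round it: C7, C3, C9, N4, then back to C7, with the ring's double bond between C9 and N4. On the right-hand side stands an open chain, its atoms in the sequence C7, N4, C9, C3, with C3 as a methylene end. For both members the bond changes are the same: C3-C7 breaks, C3-C9 rises to a double bond, N4-C7 rises to a double bond, and C9-N4 drops to a single bond. C7 is an atom whose bonds change, and the group is attached directly to it on both sides of each reaction. In the 4-fluorophenyl member, C7 is bonded to a ring carbon, and the fluorine stands para to that carbon. In the (trimethylsilyl)methyl member, C7 is bonded to a methylene carbon, and that carbon carries the silicon.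

A difference of 1.0 kcal/mol or less is too close to call; above that, the lower reaction energy is the more negative or less positive one; what is compared throughout is the electronic reaction energy in the gas phase; reactants and products keep the structures optimised at B3LYP-D3(BJ)/def2-SVP, at whichever level their energy is computed; both reaction energies are defined alike: the difference between the reactant and the product, each at its lowest located minimum, with the left-hand side subtracted.

At M06-2X/def2-TZVP, -12.0 kcal/mol is computed as the reaction energy of the 4-fluorophenyl member, -9.8 kcal/mol as that of the (trimethylsilyl)methyl member; the 4-fluorophenyl member's reaction energy is the lower of the two, by 2.2 kcal/mol.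

For the reaction energy at ωB97M-V/def2-TZVP the calculation returns -9.6 kcal/mol for the 4-fluorophenyl member and -7.8 kcal/mol for the (trimethylsilyl)methyl member: the 4-fluorophenyl member is lower in reaction energy by 1.8 kcal/mol.

Subtracting the 4-fluorophenyl member's reaction energy from the (trimethylsilyl)methyl member's gives the energy of a formal exchange: the (trimethylsilyl)methyl member's reaction forwards, the 4-fluorophenyl member's backwards.

The 4-fluorophenyl member's reaction energy shifts by +2.4 kcal/mol between M06-2X/def2-TZVP and ωB97M-V/def2-TZVP; the (trimethylsilyl)methyl member's shifts by +2.0 kcal/mol; the difference was +2.2 kcal/mol and becomes +1.8 kcal/mol: a change of 0.4 kcal/mol.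

For this class the count runs over 399 pairs, which draw on 336 reactions: 0.2 kcal/mol is the median size of a difference's change, 2.1 kcal/mol that of a reaction energy's shift; in eight pairs out of ten the change is 0.6 kcal/mol or less; of 296 pairs with a lower member at M06-2X/def2-TZVP, that member is still the lower at ωB97M-V/def2-TZVP in 273, the other one in none, and the call is too close in 23; this pair is one of the pairs counted for the class.

In the case of one more pair from this class, take the difference as it stands at M06-2X/def2-TZVP and use that value at ωB97M-V/def2-TZVP: eight pairs out of ten stay within 0.6 kcal/mol; the ranking is kept in 273 of 296 ranked pairs; a difference changes by 0.2 kcal/mol in the median, a reaction energy on its own shifts by 2.1 kcal/mol: at least twice as much; agreement between the two settings is counted; the accuracy of either level is a separate matter.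

The rule, applied to this pair, misses by 0.4 kcal/mol, within the 0.6 kcal/mol allowed; the 4-fluorophenyl member stays the lower member, at M06-2X/def2-TZVP and at ωB97M-V/def2-TZVP.

How often such an estimate holds was counted on some computed cases of the class; for further cases it may hold less often.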